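In `F[C:9]1=[C:3](c2ccccc2)[C@@H:5]2CC[C@H:8]1[C:6]2=[O:2]>>[O+:2]#[C-:6].F[C:9]1=[CH:8]CC[CH:5]=[C:3]1c1ccccc1`, the ketone carbon C6 carries O2 as its double-bonded oxygen and is joined to two ring carbons, C5 and C8, each of which bears one hydrogen. Next to C5 stands C3, which bears a phenyl group. Next to C8 stands C9, which bears a fluorine. C3 and C9 are joined to each other by a carbon-carbon double bond, the one such bond of the starting ketone outside the phenyl ring. A chain of two methylene groups also runs from C5 to C8, which gives those two carbons three separate links: through the ketone carbon, through the pair C3 and C9, and through the methylene chain. The reaction takes the ketone carbon out of that framework: C8-C6 breaks, C5-C6 breaks, and C6 leaves with O2 as carbon monoxide, drawn with a triple bond between the two atoms and a formal charge on each. On the remaining carbons, C8-C9 rises to a double bond, C3-C5 rises to a double bond, and C9-C3 drops to a single bond. C5 and C8 now each bear one hydrogen and a double bond where the ketone carbon was attached. The organic product is a diene in a six-membered ring.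

We have computed 33 reactions of this reaction's class ourselves and counted them into a card (a summary in numbers, counted over reactions of one class); as drawn, each of them is a cheletropic loss of carbon monoxide from a cyclic ketone to a diene; these reactions all start from a 7-norbornenone with groups on both carbons of the double bond; each holds 15 to 19 non-hydrogen atoms in all. At ωB97M-V/def2-TZVP//B3LYP-D3(BJ)/def2-SVP in the gas phase, all energies are electronic; a barrier counts from the minimum at the reactant end of the path. On the card the middle eight tenths of the barriers run from 35.6 kcal/mol to 39.3 kcal/mol, around a median of 38.1 kcal/mol. On its own members, one left out at a time, the card's estimate errs by 1.2 kcal/mol on the mean and stays within two kcal/mol for 82% of them. The other members' median gives this reaction 38.1 kcal/mol. For this reaction the calculation gives a barrier of 38.1 kcal/mol. This barrier lies inside the span in which eight of ten of the card's barriers lie. The estimate came out exactly right, to the tenth; the card's mean error is 1.2 kcal/mol. The card tells the two breaking bonds by their length: in each of its reactions the shorter one and the longer one; at the saddle point, the shorter breaking bond (C5-C6 here) measures 1.96 Å to 2.10 Å in eight of ten of the card's reactions, 2.05 Å by the card's estimate and 1.95 Å in the calculation; the longer breaking bond (C8-C6 here) measures 2.11 Å to 2.27 Å in eight of ten of the card's reactions, 2.15 Å by the card's estimate and 2.27 Å in the calculation.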